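Which bonds are made and broken in `[N-:4]=[N+:9]=[O:2].C[C:6](C)=[CH:5]OC(F)(F)F>>C[C:6]1(C)[N:4]=[N:9][O:2][C@H:5]1OC(F)(F)F`, and how high is the barrier of this step? The step drawn here, read from left to right, is a 1,3-dipolar cycloaddition of nitrous oxide to an alkene. The two bonds to be made are O2-C5 and N4-C6. C5-C6 drops to a single bond, and O2-N9 drops to a single bond. Nitrous oxide `[N-:4]=[N+:9]=[O:2]` is drawn as a chain of N4, N9 and O2, with the negative formal charge on the end atom N4, the positive one on N9, and O2 as the other end. The alkene `C[C:6](C)=[CH:5]OC(F)(F)F` carries two methyl groups on C6, and one hydrogen and a trifluoromethoxy group on C5. The product `C[C:6]1(C)[N:4]=[N:9][O:2][C@H:5]1OC(F)(F)F` has a new five-membered ring of C5, C6, N4, N9 and O2 and no formal charges. In it, C5 is a stereocentre bearing O2, a hydrogen and the trifluoromethoxy group, and C6 bears N4 and the two methyl groups. The geometries come from B3LYP-D3(BJ)/def2-SVP; the barriers, electronic energies in the gas phase, count from the separated molecules. 25.5 kcal/mol at B3LYP-D3(BJ)/def2-SVP, 30.9 kcal/mol at ωB97M-V/def2-TZVP: this step's barrier moves by +5.4 kcal/mol between the two. Computed alike, 284 steps of its class show a median move of +5.4 kcal/mol; between +4.5 kcal/mol and +6.1 kcal/mol fall eight of ten moves: this step lies inside that span. With the median of the class added, the barrier at B3LYP-D3(BJ)/def2-SVP met the one at ωB97M-V/def2-TZVP within 0.9 kcal/mol in eight of ten or more of the counted steps; the same sum and allowance serve for a next step computed alike. With no median added, this step's two barriers, 25.5 kcal/mol and 30.9 kcal/mol, are 5.4 kcal/mol apart; the median puts the sum at 30.9 kcal/mol, a distance of 0.0 kcal/mol: within the allowance. The 284 steps counted include this step.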